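B: How high is the barrier for this step, and how far apart are the two reacting carbons at the saddle point?

A: Let us read the structures, then the geometry, then the energies. Here is the step as drawn: `C1[C@]2([C@H]3[C@@]4(C(=O)[C:4]([C@H](C[C@H]3O)C4)=[CH2:2])C(O1)=O)[C@H]1[C@@](CCC2)(COC1=O)C.F[C:5](F)F>>O1C([C@H]2[C@]3(CCC[C@@]2(C)C1)COC(=O)[C@]12[C@H]3[C@@H](C[C@H](C1)[C:4](C2=O)[CH2:2][C:5](F)(F)F)O)=O`. The drawing shows an attack of a carbon radical on the methylene carbon of an alkene that bears a carbonyl group.

B: Which bonds change?

A: One bond forms, C2-C5, between the methylene carbon C2 and C5, the carbon of the trifluoromethyl radical, which bears three fluorines. As drawn, no bond breaks, and the double bond C2-C4 falls to a single bond.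

B: What sits on the reacting atoms?

A: C2 carries two hydrogens, and its only carbon neighbour is C4. C4 is a ring atom, bonded to a carbonyl carbon and to a ring carbon bearing one hydrogen. In the product, C4 is the radical carbon, next to that carbonyl group.

B: That leaves two questions on the geometry. How close are C2 and C5 at the saddle, and how much has C2-C4 stretched there?

A: For the new bond, the calculation returns a C2-C5 distance of 2.53 Å in the transition state, and C2-C5 measuring 1.51 Å at the end of the path.

B: And the old double bond?

A: The optimised structures have C2-C4 of length 1.32 Å at the reactant end, C2-C4 measuring 1.33 Å at the saddle and C2-C4 measuring 1.48 Å at the path's end.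

B: Now the energies. On what footing do they stand?

A: For all that comes now, counting starts at the partners' complex, with gas-phase free energy (298 K and 1 atm, Grimme's treatment of low modes). Structures and energies are those of OrbMol v2, which is a neural network potential.

B: How high is it, then?

A: This addition has a barrier that comes to 3.1 kcal/mol. Only one starting arrangement and conformer of the partners was followed.

B: Where does the step end?

A: The step comes with a reaction energy that comes to -40.5 kcal/mol from one end of the path to the other. The potential approximates ωB97M-V with def2-TZVPD.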